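`C[C:1]#[C:6][C@@H:5](c1ccoc1)[O:2][CH:3]=[CH2:8]`

Six atoms make up the ring in which the bonds of this step change: C1, C6, C5, O2, C3 and C8. The reaction as drawn is `C[C:1]#[C:6][C@@H:5](c1ccoc1)[O:2][CH:3]=[CH2:8]>>C[C:1]([CH2:8][CH:3]=[O:2])=[C:6]=[CH:5]c1ccoc1`. As drawn, from left to right, this step is a propargyl Claisen-type [3,3]-sigmatropic rearrangement to an allene. In the computed transition state, the group on the carbon losing its bond to oxygen is pseudo-axial: seen along the breaking bond, it lies nearer than that carbon's hydrogen to the carbon beyond the oxygen; the pseudo-equatorial arrangement was not computed, so this barrier is that of the pseudo-axial arrangement alone and is not shown to be the reaction's lowest.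

Read from the left, C5 is the centre that carries the furan ring, one hydrogen and O2, and it is joined through C6 to C1, which bears the methyl group. O2 links C5 to the vinyl group, in which C3 is the carbon attached to the oxygen and C8 is the methylene end. On the right, C8 is bonded to C1, O2 has parted from C5, C3 and O2 make up an aldehyde group, and C1, C6 and C5 form the allene. As drawn, C8-C1 forms and O2-C5 breaks. Around them, C3-O2 rises to a double bond, C8-C3 drops to a single bond, C5-C6 rises to a double bond, and C6-C1 drops from triple to double.

Two matters remain open: the place of the transition state on the path, and the spacing of these changes along it. The level is B3LYP-D3(BJ)/def2-SVP in the gas phase and the energies are given in electronic energy, unless something else is named; a barrier is counted from the minimum at the reactant end of the path. Bond orders are Wiberg bond orders in the IAO basis. The path has a single stage.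

Where does the transition state lie? The transition state comes at 40% of the stretch of the path in which the bonds change. The atoms to look at there are C8 and C1, and O2 and C5. At 40% of the stretch of the path in which the bonds change the electronic energy at B3LYP-D3(BJ)/def2-SVP in the gas phase is 22.8 kcal/mol above the minimum at the reactant end of the path, with C8-C1 at 2.45 Å (bond order 0.22), O2-C5 at 1.96 Å (0.39). The climb to this saddle point comes out as a barrier in electronic energy above the minimum at the reactant end of the path at B3LYP-D3(BJ)/def2-SVP in the gas phase that comes to 22.8 kcal/mol. Beside it stands a barrier in electronic energy above the minimum at the reactant end of the path at ωB97M-V/def2-TZVP//B3LYP-D3(BJ)/def2-SVP in the gas phase that comes to 30.2 kcal/mol.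

How far have the bond changes come at that point? Judged by how far the bond changes have come at the transition state, 40% on average (under 40% early, over 60% late), the transition state is central; the per cent of the stretch says where it lies on the way, which is another measure.

Do C8-C1 and O2-C5 change together or one after the other? Along the path C8-C1 lags behind O2-C5. Each of the two bonds has its own midpoint on the stretch: O2-C5 reaches half of its change at 34% of the stretch of the path in which the bonds change, and C8-C1 reaches half of its change at 61% of that stretch.

Then C8-C1 and O2-C5 are the bonds to read once more. At 97% of the stretch of the path in which the bonds change the electronic energy at B3LYP-D3(BJ)/def2-SVP in the gas phase is 9.6 kcal/mol below the minimum at the reactant end of the path, with C8-C1 at 1.63 Å (bond order 0.90), O2-C5 at 2.42 Å (0.03). At 97% of that stretch the path is not yet at its end: the energy there lies 15.6 kcal/mol above the minimum at the product end of the path. The step has a reaction energy of -25.2 kcal/mol in electronic energy between the minima at the two ends of the path at B3LYP-D3(BJ)/def2-SVP in the gas phase.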